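Notes to self on `N=[CH2:1].O[OH:6]>>[H]/N=[CH:1]\[O:6]O.[H][H]`. What sits where comes before anything else. In `[CH2:1]=N` the carbon C1 is double-bonded to nitrogen and carries two hydrogens, one of them H1. In `O[OH:6]` the oxygen O6 carries H6 and is bonded to the second oxygen, which has a hydrogen of its own. In the product `[H]/N=C\OO` the carbon-nitrogen double bond and the oxygen-oxygen bond are drawn as they were in the reactants, and the other product is `[H][H]`.

Four bonds change between the two drawings. C1-H1 breaks. O6-H6 breaks. C1-O6 forms. H1-H6 forms. The four reacting atoms C1, H1, H6 and O6 make a ring of four atoms at the transition state.

What would one expect from the structures alone? The forecaster reasoned that two sigma bonds would be swapped for two others at once between closed-shell partners, and it reasoned that such a swap should be costly. The forecaster thought that the hydrogen on the imine carbon would be strongly bound and poorly set up to depart as a hydride. It thought the peroxide hydrogen would be only weakly acidic, so neither partner should give or accept cleanly. The forecaster judged the peroxide oxygen to be a poor nucleophile toward a neutral imine carbon. It expected both old bonds to be stretched before the new ones paid anything back. On geometry, the forecaster pictured the two hydrogens close to bonding distance, while the oxygen-hydrogen bond should be clearly stretched. The forecaster concluded that the new bond between the hydrogens would be further along than the oxygen-hydrogen bond.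

Now the saddle point itself. The calculation gives 0.96 Å for H1-H6 and 1.85 Å for C1-O6 and 1.56 Å for C1-H1 and 1.30 Å for O6-H6 at the transition state. On the distance between the two hydrogens: the forecast of 0.90 Å for H1-H6 came out 0.06 Å too short, which counts as a hit. On the bond from oxygen to hydrogen: the forecast of 1.30 Å for O6-H6 came out exactly right, which counts as a hit.

Lengths of different bond types are awkward to set side by side, and bond orders are the tool for that. A note on definitions: the charges are IAO charges and the bond orders are of Wiberg's kind, in the IAO basis, at B3LYP-D3(BJ)/def2-SVP on the data set's geometries. For the two breaking bonds, the bond order of C1-H1 at the transition state, 0.34, and that of O6-H6, 0.35, are about the same. For the two forming bonds, the bond order of H1-H6 at the transition state, 0.43, and that of C1-O6, 0.46, are about the same. As shares of each bond's own change: C1-H1 has made 64% of its change in bond order at the transition state, and O6-H6 has made 60% of its change in bond order. On the forming side, H1-H6 has made 43% of its change in bond order, and C1-O6 has made 44% of its change in bond order. Within the pairs, at the transition state, C1-H1 and O6-H6 are about equally far along, and at the transition state, C1-O6 and H1-H6 are about equally far along. For the two bonds that H1 takes part in, at the transition state, H1-H6 is less advanced than C1-H1. On H1-H6 against O6-H6: the blind forecast that H1-H6 would be further along than O6-H6 at the transition state has the numbers leaning against it: the shares of change in bond order put O6-H6 ahead, though not by enough on every measure for a firm call. Over the whole ring, on average the four forming and breaking bonds stand at 53% of their change in bond order at the transition state, and the transition state is central.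

Which character do the two hydrogens have in that ring? The calculation puts -0.10 e on H1 at the transition state and 0.23 e on H6. The heavy atoms carry 0.16 e on C1 and -0.34 e on O6.

How high is it, then? The convention for what comes next: unless something else is named, an energy here is an electronic energy at B3LYP-D3/TZVP in the gas phase, and a barrier is counted from the separate reactants, each as the data set optimised it on its own. Bond orders and charges are ours, at B3LYP-D3(BJ)/def2-SVP on the geometries of the RGD1 data set; the energies are that set's own, at B3LYP-D3/TZVP; the set assigned the saddle point to this reaction with a trained classifier, and it reports no path followed from it at a DFT level. The calculation gives a barrier of 71.2 kcal/mol in electronic energy at B3LYP-D3/TZVP in the gas phase (above the separate reactants, each as the data set optimised it on its own). On that height: the blind forecast of 75.0 kcal/mol for the barrier in electronic energy at B3LYP-D3/TZVP in the gas phase (above the separate reactants, each as the data set optimised it on its own) came out 3.8 kcal/mol too high. For the two sides against each other the calculation gives a reaction energy of 3.2 kcal/mol in electronic energy at B3LYP-D3/TZVP in the gas phase (between the molecules of the two sides, each as the data set optimised it on its own). For the back reaction, dihydrogen and the peroxy imine meeting in the same ring, it gives a reverse barrier of 67.9 kcal/mol in electronic energy at B3LYP-D3/TZVP in the gas phase (above the separate products, each as the data set optimised it on its own).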